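`N/[CH:9]=[CH:5]\[CH:1](N)/[N:3]=[N:2]\[H]`

Six atoms make up the ring in which the bonds change at the saddle point: H2, N2, N3, C1, C5 and C9. What has to be known before any energy is asked for? The connections, as drawn in `N/[CH:9]=[CH:5]\[CH:1](N)/[N:3]=[N:2]\[H]`. H2 stands on N2, N2 is doubly bonded to N3, N3 is attached to C1, C1 to C5, and C5 is doubly bonded to C9. C1 and C9 each carry an amino group.

What must happen to reach `N[CH2:9]/[CH:5]=[CH:1]/N` and `[N:2]#[N:3]`? C9-H2 forms. N2-H2 breaks and C1-N3 breaks, so the two nitrogen atoms leave as a molecule of their own. N3-N2 rises to a triple bond, C5-C1 rises to a double bond, and C9-C5 drops to a single bond. The hydrogen has crossed from one end of the chain to the other, and the double bond of the carbon chain has moved over by one place.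

Where do the structures come from? The saddle point and the minima on both sides of it were optimised at B3LYP-D3(BJ)/def2-SVP in the gas phase; each further level is a single point on those structures. A convention is needed before the energies: energies are given in electronic energy at B3LYP-D3(BJ)/def2-SVP in the gas phase, unless something else is named, and a barrier is counted from the minimum at the reactant end of the path.

How high is the climb to the saddle point, and what does each level say of it? In the calculation, keeping the structures of the saddle point and of the minima on both sides as B3LYP-D3(BJ)/def2-SVP gave them, the barrier in electronic energy above the minimum at the reactant end of the path in the gas phase is 8.3 kcal/mol at B3LYP-D3(BJ)/def2-SVP, 8.7 kcal/mol at B3LYP/def2-SVP and 14.6 kcal/mol at ωB97M-V/def2-TZVP.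

What is released once dinitrogen has gone? The geometry's own level yields a reaction energy in electronic energy between the minima at the two ends of the path at B3LYP-D3(BJ)/def2-SVP in the gas phase that comes to -46.7 kcal/mol. Leaving the dispersion term out, one obtains a reaction energy in electronic energy between the minima at the two ends of the path at B3LYP/def2-SVP//B3LYP-D3(BJ)/def2-SVP in the gas phase that comes to -48.6 kcal/mol. The third level returns a reaction energy in electronic energy between the minima at the two ends of the path at ωB97M-V/def2-TZVP//B3LYP-D3(BJ)/def2-SVP in the gas phase that comes to -51.0 kcal/mol.

How far does each barrier stand from that of the geometry's own level? For the step at hand, set against B3LYP-D3(BJ)/def2-SVP, B3LYP/def2-SVP//B3LYP-D3(BJ)/def2-SVP moves the barrier, counted from the minimum at the reactant end of the path, by 0.4 kcal/mol, which counts as about the same, both in electronic energy in the gas phase. And for the remaining level, set against B3LYP-D3(BJ)/def2-SVP, ωB97M-V/def2-TZVP//B3LYP-D3(BJ)/def2-SVP raises the barrier, counted from the minimum at the reactant end of the path, by 6.3 kcal/mol, both in electronic energy in the gas phase.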